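`Clc1ccc([N:3]=[N+:1]=[N-:5])cc1.Clc1cccc([C:6]#[N:8])c1`

The bonds to make here are N3-C6 and N5-N8, and the reaction as drawn is `Clc1ccc([N:3]=[N+:1]=[N-:5])cc1.Clc1cccc([C:6]#[N:8])c1>>Clc1ccc(-[n:3]2[n:1][n:5][n:8][c:6]2-c2cccc(Cl)c2)cc1`. As drawn, from left to right, this step is a 1,3-dipolar cycloaddition of an organic azide to a cyano group.

Take the azide partner, `Clc1ccc([N:3]=[N+:1]=[N-:5])cc1`, first: a benzene ring with a chlorine para to the azide chain. The chain runs N3, N1, N5. N3 is the atom on the benzene ring, N1 is the middle atom with the formal plus charge, and N5 is the open end with the formal minus charge. Both links of the chain are drawn as double bonds.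

The other molecule, `Clc1cccc([C:6]#[N:8])c1`, is a benzene ring with a cyano group and a chlorine meta to each other. C6 is the cyano carbon, bonded to the benzene ring. N8 is the cyano nitrogen, joined to C6 by a triple bond and bonded to nothing else.

N3, the aryl-bearing end of the azide, bonds to the cyano carbon C6, and the open end N5 bonds to the cyano nitrogen N8.

The product, `Clc1ccc(-[n:3]2[n:1][n:5][n:8][c:6]2-c2cccc(Cl)c2)cc1`, has one new five-membered ring of four nitrogens and one carbon. In it N3 bears the para-chlorophenyl group, C6 bears the meta-chlorophenyl group, and N8 sits between C6 and N5. C6-N8, triple in the cyano group, and N1-N5, double in the azide, are now bonds of that ring. The formal charges of the azide are absent from the product as drawn.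

In the steps of this class two molecules meet at the saddle point; either barrier is a height above the separated molecules; energies, harmonic frequencies and geometries are from B3LYP-D3(BJ)/def2-SVP, each gas ideal, 1 atm, 298.15 K. A free energy of activation holds more than the electronic barrier: the changes in zero-point energy and thermal enthalpy, and the entropy change times minus the temperature. On this step a correction of +13.2 kcal/mol links the electronic barrier, 20.8 kcal/mol, to the barrier in free energy, 34.0 kcal/mol. The entropy term alone comes to +13.0 kcal/mol: at the saddle point two molecules move as one unit, and free motion has turned into vibration. A median correction of +13.6 kcal/mol comes from 31 counted steps of the class; the range +12.8 kcal/mol to +14.3 kcal/mol covers four of five; the step told here lies inside that range. With 13.6 kcal/mol added, the electronic barrier met the barrier in free energy within 0.8 kcal/mol in at least four of five counted steps; the same serves for a further step of the class. Tried on this step: 20.8 kcal/mol and 13.6 kcal/mol add up to 34.4 kcal/mol; the calculation gives 34.0 kcal/mol: 0.4 kcal/mol off, inside the margin.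

How often such an estimate holds was counted on some computed cases of the class; for further cases it may hold less often.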